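Look at the two molecules before anything else. The dipole is `Fc1ccc([C:4]#[N+:1][O-:6])cc1`: a chain of three reacting atoms, C4, N1 and O6, with a para-fluorophenyl ring on C4, a formal positive charge on N1 and a formal negative charge on O6. The alkene is `C/[CH:9]=[CH:8]/Cl`: C8 carries the chlorine, C9 carries the methyl group, and the two substituents lie trans across the double bond. What can these two do with each other? The ends of the dipole, C4 and O6, each bond to one alkene carbon, and a five-membered ring closes.

Which end goes where? That is the fork. On the chloro-bearing carbon at oxygen path, C4-C9 forms and O6-C8 forms, which gives `C[C@@H:9]1[C:4](c2ccc(F)cc2)=[N:1][O:6][C@H:8]1Cl`, with the chlorine on the carbon next to the ring oxygen. On the chloro-bearing carbon at carbon path, C4-C8 forms and O6-C9 forms, which gives `C[C@H:9]1[O:6][N:1]=[C:4](c2ccc(F)cc2)[C@@H:8]1Cl`, with the methyl group there instead. On either path C4-N1 drops to a double bond, and the alkene bond between C8 and C9 drops to a single bond.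

What would you say from the drawings alone? A forecaster who saw only the structures tried it. The forecaster pictured C4 as the electrophilic end of the dipole and O6 as the nucleophilic end. It reasoned that the choice of partner for C4 should mostly decide the matter. The forecaster argued that the lone pairs of chlorine would push electron density across the double bond onto C9, and that methyl would push the other way onto C8. The forecaster judged chlorine to be the one with the greater polarizing effect, and it reasoned that the electronegative chlorine would also leave C8 suited to receive the oxygen. It thought that the oxygen lone pairs and the carbon-chlorine bond would add a stabilizing interaction on that path. The forecaster expected that the chloro-bearing carbon at oxygen path would have the lower barrier. It reasoned that the gap should be limited, since the methyl and chlorine effects would partly cancel.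

A word on conventions: energies are given in electronic energy at ωB97M-V/def2-TZVP//B3LYP-D3(BJ)/def2-SVP in the gas phase, unless something else is named, and a barrier is counted from the separated molecules. On the question of which path: the blind forecast that the chloro-bearing carbon at oxygen path would have the lower barrier does not hold: the barrier in electronic energy above the separated molecules at ωB97M-V/def2-TZVP//B3LYP-D3(BJ)/def2-SVP in the gas phase on the chloro-bearing carbon at carbon path, 14.7 kcal/mol, is lower than that on the chloro-bearing carbon at oxygen path, 15.8 kcal/mol. As for the size of the gap, the blind forecast of 1.5 kcal/mol for the gap by which the chloro-bearing carbon at oxygen path would lie below the other, both barriers taken in electronic energy above the separated molecules at ωB97M-V/def2-TZVP//B3LYP-D3(BJ)/def2-SVP in the gas phase, came out 2.6 kcal/mol too large.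

Now follow each path to its saddle point, where the reacting atoms form a ring of five atoms. One more convention before you read how far a bond has come: bond orders are Wiberg bond orders in the IAO basis, at B3LYP-D3(BJ)/def2-SVP. The optimised structure has 2.18 Å for C4-C9 and 2.36 Å for O6-C8 at the transition state of the chloro-bearing carbon at oxygen path. There C4-C9 has covered 32% of the way to its product bond order, and O6-C8 has covered 21% of the way to its product bond order. Turn to the other orientation, and you find 2.20 Å for C4-C8 and 2.28 Å for O6-C9 at the transition state of the chloro-bearing carbon at carbon path. Here C4-C8 has covered 31% of the way to its product bond order, while O6-C9 has covered 25% of the way to its product bond order. Where on the way from reactants to product do these saddle points sit? In the calculation, the transition state is early in both paths.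

What about the product side? For the two isoxazolines, the reaction energy in electronic energy between the separate, relaxed molecules of the two sides at ωB97M-V/def2-TZVP//B3LYP-D3(BJ)/def2-SVP in the gas phase on the chloro-bearing carbon at oxygen path, -52.5 kcal/mol, is lower than that on the chloro-bearing carbon at carbon path, -50.6 kcal/mol.

How does the comparison of barriers look at the level of the geometries themselves? There the barrier in electronic energy above the separated molecules at B3LYP-D3(BJ)/def2-SVP in the gas phase on the chloro-bearing carbon at carbon path, 9.5 kcal/mol, is lower than that on the chloro-bearing carbon at oxygen path, 10.9 kcal/mol.

That leaves the verdict from the common zero. By the computed energies, the barrier in electronic energy above the separated molecules at ωB97M-V/def2-TZVP//B3LYP-D3(BJ)/def2-SVP in the gas phase of the chloro-bearing carbon at carbon path lies 1.1 kcal/mol below that of the chloro-bearing carbon at oxygen path, and the chloro-bearing carbon at carbon path is favoured over the chloro-bearing carbon at oxygen path, of the paths computed.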